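`C/[CH:3]=[CH:5]/[CH:7]=[CH:6]/Cl.FC(F)(F)c1cccc([CH:2]=[O:8])c1`

Two bonds have to be made: C3-C2 and C6-O8. The reaction as drawn is `C/[CH:3]=[CH:5]/[CH:7]=[CH:6]/Cl.FC(F)(F)c1cccc([CH:2]=[O:8])c1>>C[C@@H:3]1[CH:5]=[CH:7][C@H:6](Cl)[O:8][C@@H:2]1c1cccc(C(F)(F)F)c1`. C3 carries the methyl group, C6 carries the chlorine, and C2 carries the benzene ring with the trifluoromethyl group. Nothing breaks outright. C2-O8 drops to a single bond. C3-C5 drops to a single bond, C7-C6 drops to a single bond, and C5-C7 rises to a double bond. As drawn, from left to right, this step is a hetero-Diels-Alder reaction of a diene with a heterodienophile.

At the saddle point the reacting atoms form a ring of six atoms, and the shape is endo. I note where the geometries come from. The saddle point and the minima on both sides were optimised at B3LYP-D3(BJ)/def2-SVP. Every other level is a single point on those geometries.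

I have three questions now. How high is the barrier at the level of the optimisation? What do the other two levels give for this saddle point? How far does each of those numbers stand from the barrier I start with?

The setting, unless another is named: electronic energy, B3LYP-D3(BJ)/def2-SVP, the gas phase, with a barrier measured from the separated molecules.

I begin with the level of the optimisation itself. The calculation finds a barrier that comes to 18.6 kcal/mol above the separated molecules, in electronic energy at B3LYP-D3(BJ)/def2-SVP in the gas phase. I move on to the next level on my list. Next comes a barrier that comes to 21.3 kcal/mol above the separated molecules, in electronic energy at M06-2X/6-311+G(d,p)//B3LYP-D3(BJ)/def2-SVP in the gas phase. I keep the same order to the end. My third number is a barrier that comes to 23.4 kcal/mol above the separated molecules, in electronic energy at M06-2X/def2-TZVP//B3LYP-D3(BJ)/def2-SVP in the gas phase.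

Now I look at the two ends of the step, product against reactants. I keep the same order of levels here too. The balance opens with a -22.3 kcal/mol reaction energy between the separate, relaxed molecules of the two sides, in electronic energy at B3LYP-D3(BJ)/def2-SVP in the gas phase. Beside it I set a -24.9 kcal/mol reaction energy between the separate, relaxed molecules of the two sides, in electronic energy at M06-2X/6-311+G(d,p)//B3LYP-D3(BJ)/def2-SVP in the gas phase. The list closes with a -21.9 kcal/mol reaction energy between the separate, relaxed molecules of the two sides, in electronic energy at M06-2X/def2-TZVP//B3LYP-D3(BJ)/def2-SVP in the gas phase.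

That leaves my third question, and I go back to the barriers. In the calculation, with B3LYP-D3(BJ)/def2-SVP as the reference, M06-2X/6-311+G(d,p)//B3LYP-D3(BJ)/def2-SVP gives a barrier, counted from the separated molecules, that is 2.7 kcal/mol higher, in electronic energy in the gas phase. For the remaining level, with B3LYP-D3(BJ)/def2-SVP as the reference, M06-2X/def2-TZVP//B3LYP-D3(BJ)/def2-SVP gives a barrier, counted from the separated molecules, that is 4.8 kcal/mol higher, in electronic energy in the gas phase.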